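`C=[C:5]=[N+:2]([O-:1])[C:6](N)=O`

Notes to self on the carbamoyl shift. The bonds to track: C6-C5 forms and C6-N2 breaks. That is the whole of the skeletal change, and the rest is bookkeeping of multiple bonds around N2.

Start from the reactant, `C=[C:5]=[N+:2]([O-:1])[C:6](N)=O`. N2 carries a formal positive charge and holds three partners: the oxide oxygen O1 with its formal negative charge, the cumulated carbon C5, and the amide carbonyl carbon C6. C5 in turn is doubly bonded to a terminal methylene carbon. In the product, `C=[C:5]([C:6](N)=O)[N:2]=[O:1]`, C6 sits on C5, the formal charges are gone, and N2 keeps only C5 and O1. As drawn, N2-O1 rises to a double bond. As drawn, C5-N2 drops to a single bond. The amide group moves as a unit from N2 to the neighbouring atom C5, so C6, N2 and C5 are the three atoms that matter, and at the saddle point the reacting atoms form a ring of three atoms.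

The saddle point and the minima on both sides of it were optimised at B3LYP-D3(BJ)/def2-SVP in the gas phase; every other level is a single point on those geometries. Questions to carry through: how high is the climb for this shift at the geometry's own level? What do the other functionals make of the same path? Which way does each one move the number, and by how much?

Convention for everything below: barriers are counted from the minimum at the reactant end of the path; unless something else is named they are given in electronic energy, in the gas phase, at B3LYP-D3(BJ)/def2-SVP.

For the climb itself, the calculation gives a barrier of 38.6 kcal/mol in electronic energy above the minimum at the reactant end of the path at B3LYP-D3(BJ)/def2-SVP in the gas phase. Taking the functionals in turn, the calculation gives a barrier of 39.4 kcal/mol in electronic energy above the minimum at the reactant end of the path at B3LYP/def2-SVP//B3LYP-D3(BJ)/def2-SVP in the gas phase. Next in line, the calculation gives a barrier of 41.1 kcal/mol in electronic energy above the minimum at the reactant end of the path at M06-2X/def2-TZVP//B3LYP-D3(BJ)/def2-SVP in the gas phase. Then, for the remaining functional, the calculation gives a barrier of 40.2 kcal/mol in electronic energy above the minimum at the reactant end of the path at ωB97M-V/def2-TZVP//B3LYP-D3(BJ)/def2-SVP in the gas phase.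

Now the other end of the path, where the amide group has arrived on C5. At the geometry's own level the calculation gives a reaction energy of -18.1 kcal/mol in electronic energy between the minima at the two ends of the path at B3LYP-D3(BJ)/def2-SVP in the gas phase. In the same order of functionals as above, the calculation gives a reaction energy of -17.2 kcal/mol in electronic energy between the minima at the two ends of the path at B3LYP/def2-SVP//B3LYP-D3(BJ)/def2-SVP in the gas phase. After that the calculation gives a reaction energy of -16.8 kcal/mol in electronic energy between the minima at the two ends of the path at M06-2X/def2-TZVP//B3LYP-D3(BJ)/def2-SVP in the gas phase. Finally the calculation gives a reaction energy of -19.3 kcal/mol in electronic energy between the minima at the two ends of the path at ωB97M-V/def2-TZVP//B3LYP-D3(BJ)/def2-SVP in the gas phase.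

Last, the shifts of the barrier against the geometry's own level. On the dispersion term, the calculation finds that at B3LYP-D3(BJ)/def2-SVP, in electronic energy, the D3(BJ) dispersion term moves the barrier, counted from the minimum at the reactant end of the path, by 0.7 kcal/mol, which counts as about the same. For the next functional, the calculation finds that going from B3LYP-D3(BJ)/def2-SVP to M06-2X/def2-TZVP//B3LYP-D3(BJ)/def2-SVP, in electronic energy in the gas phase, raises the barrier, counted from the minimum at the reactant end of the path, by 2.5 kcal/mol. For the remaining one, the calculation finds that going from B3LYP-D3(BJ)/def2-SVP to ωB97M-V/def2-TZVP//B3LYP-D3(BJ)/def2-SVP, in electronic energy in the gas phase, raises the barrier, counted from the minimum at the reactant end of the path, by 1.6 kcal/mol.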